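`C[CH:7]=[N+:3]=[N-:5].C[C:8]#[C:4]Cc1ccccc1`

Two bonds have to be made in this case, C7-C8 and N5-C4, and the reaction as drawn is `C[CH:7]=[N+:3]=[N-:5].C[C:8]#[C:4]Cc1ccccc1>>C[C@H:7]1[N:3]=[N:5][C:4](Cc2ccccc2)=[C:8]1C`. As drawn, from left to right, this step is a 1,3-dipolar cycloaddition of a diazo compound to an alkyne. The discussion stays with this one step and with what the calculation shows for it.

In the diazo compound `C[CH:7]=[N+:3]=[N-:5]`, C7 carries a methyl group and a hydrogen and is joined to N3, the central nitrogen, with N5 at the terminus. The formal charges of that unit are plus on N3 and minus on N5, and the drawn product carries none. In the alkyne `C[C:8]#[C:4]Cc1ccccc1`, C8 carries a methyl group and C4 a benzyl group; the phenyl ring and its methylene link take no part in any drawn change.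

Each new bond joins an end of one partner to an end of the other. C7, N3, N5, C4 and C8 thereby make up a ring of five atoms in the drawn product. C7-N3 drops to a single bond. C8-C4, a triple bond in the alkyne, is a double bond in that ring. N3-N5 is drawn as a double bond on both sides of the arrow. C7 ends up with four different neighbours: its methyl group, its hydrogen, N3 and C8.

Unless something else is named, an energy here is an electronic energy at B3LYP-D3(BJ)/def2-SVP in the gas phase and a barrier is counted from the complex of the two partners. The bond orders are of Wiberg's kind, in the IAO basis. The pairs to watch along the path are C7 with C8 and N5 with C4. In the calculation, 24% into the stretch of the path in which the bonds change, the electronic energy at B3LYP-D3(BJ)/def2-SVP in the gas phase stands at 17.9 kcal/mol above the complex of the two partners; C7-C8 is 2.37 Å long (bond order 0.21), N5-C4 is 2.39 Å long (0.18).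

Where does the transition state lie? The transition state lies at 30% of the stretch of the path in which the bonds change. How high does it stand above the complex? The climb comes out as a barrier that comes to 18.4 kcal/mol in electronic energy above the complex of the two partners at B3LYP-D3(BJ)/def2-SVP in the gas phase, with a barrier that comes to 20.2 kcal/mol in electronic energy above the complex of the two partners at ωB97M-V/def2-TZVP//B3LYP-D3(BJ)/def2-SVP in the gas phase beside it. Is that transition state early or late? Early or late is judged here by the bond orders: on average the two forming bonds have come 25% of their way at the transition state (early under 40%, late over 60%), which makes it early; the place on the way, in per cent of the stretch, is a second measure. The path has a single stage.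

What do C7-C8 and N5-C4 look like toward the close of the stretch? 96% into the stretch of the path in which the bonds change, the electronic energy at B3LYP-D3(BJ)/def2-SVP in the gas phase stands at 35.5 kcal/mol below the complex of the two partners; C7-C8 is 1.55 Å long (bond order 0.98), N5-C4 is 1.58 Å long (0.97). The point at 96% of that stretch is not the path's end: its energy stands 15.6 kcal/mol above the minimum at the product end of the path. The whole step carries a -51.1 kcal/mol reaction energy in electronic energy between the minima at the two ends of the path at B3LYP-D3(BJ)/def2-SVP in the gas phase.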